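Which bonds change in the step `Clc1ccc(C/[CH:1]=[O+:9]/[BH3-:4])cc1>>Clc1ccc(C[CH2:1][O:9][BH2:4])cc1`, and what does each reacting atom bear on either side of it?

The bond to be made is H4-C1, and the bond to be broken is B4-H4. As drawn, from left to right, this step is a hydride shift from boron to carbon in the Lewis adduct of a borane and a carbonyl compound.

The reactant `[BH3-:4]/[O+:9]=[CH:1]/Cc1ccc(Cl)cc1` is a single molecule, and its reacting atoms form a chain: C1 is joined to O9, O9 is joined to B4, and B4 holds H4. C1 is the carbonyl carbon of an aldehyde unit and carries one hydrogen, a double bond to O9 and a methylene group. That methylene group links C1 to a benzene ring, and the ring bears a chlorine atom at the para position. O9 carries the formal positive charge and has two neighbours, C1 and B4. B4 carries the formal negative charge and holds three hydrogens, H4 among them, as well as O9. H4 and C1 are not bonded in the reactant; O9 and B4 stand between them. The two unnamed hydrogens on B4, the methylene group, the ring and the chlorine atom stand outside the list of bonds that change.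

In the product `[BH2:4][O:9][CH2:1]Cc1ccc(Cl)cc1`, H4-C1 is the new bond, and C1 bears two hydrogens, the methylene group and O9. C1-O9 drops to a single bond. B4 now bears two hydrogens and O9, and neither B4 nor O9 carries a formal charge. B4-O9 is drawn as a single bond in both structures.

Gas phase, electronic energies, barriers from the reactant at its lowest located minimum; the geometries come from B3LYP-D3(BJ)/def2-SVP.

13.9 kcal/mol at M06-2X/def2-TZVP, 13.6 kcal/mol at ωB97M-V/def2-TZVP: this step's barrier moves by -0.3 kcal/mol between the two.

The class's own record, 120 steps computed alike: a median move of 0.0 kcal/mol, eight of ten from -0.3 kcal/mol to +0.4 kcal/mol: this step lies at the lower edge of that span.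

A small median move, 0.0 kcal/mol: what counts on a next step of this class computed alike is the allowance, 0.4 kcal/mol around the barrier at M06-2X/def2-TZVP with the median added: it held in eight of ten or more of these steps.

For this step too the sum came within the allowance: 13.9 kcal/mol, 0.3 kcal/mol from its barrier at ωB97M-V/def2-TZVP; without the median added the miss is 0.3 kcal/mol; this step is one of the 120 steps counted.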